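Which bonds have to be made and broken in `COC[C:1](COC/[CH:9]=[CH:8]/[CH:4]=[CH2:6])=[CH2:5]>>COC[C@:1]12COC[C@H:9]1[CH:8]=[CH:4][CH2:6][CH2:5]2`, and what barrier does this step have?

The step drawn here, read from left to right, is an intramolecular Diels-Alder reaction.

Two bonds have to be made: C6-C5 forms and C9-C1 forms. No bond breaks outright. The remaining changes are changes of order. C6-C4 drops to a single bond, C8-C9 drops to a single bond, and C5-C1 drops to a single bond, while C4-C8 rises to a double bond.

Now look at what carries those bonds. The reactant is one open-chain molecule that holds both reacting parts. The four carbons C9, C8, C4 and C6 make up the diene, with a double bond between C9 and C8, a single bond between C8 and C4, and a double bond between C4 and C6. C6 is a methylene end. C4 and C8 each bear one hydrogen. C9 bears one hydrogen and a methylene group joined to an ether oxygen. From that oxygen, a second methylene group reaches C1, so three atoms link C9 to C1. The other reacting part is the double bond between C1 and C5. C5 is a methylene end, and C1 bears a methoxymethyl group as well as the link.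

In the product, the new bonds close a six-membered ring of C1, C9, C8, C4, C6 and C5, whose one double bond lies between C4 and C8. The link becomes a five-membered ring holding the oxygen, and the two rings share C9-C1. C1 now bears four carbons and no hydrogen, C9 bears three carbons and one hydrogen, and both are stereocentres.

Barriers from the reactant at its lowest located minimum, in electronic energy, in the gas phase, on geometries optimised at B3LYP-D3(BJ)/def2-SVP.

-6.1 kcal/mol: by so much this step's barrier moves from B3LYP/def2-SVP, 25.8 kcal/mol, to B3LYP-D3(BJ)/def2-SVP, 19.7 kcal/mol.

Eight of ten of the 329 steps of its class computed alike show a move between -9.0 kcal/mol and -4.6 kcal/mol, with a median of -7.3 kcal/mol: this step lies inside that span.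

Add the class's median to a barrier at B3LYP/def2-SVP: in eight of ten or more of these steps the sum lay within 2.7 kcal/mol of the barrier at B3LYP-D3(BJ)/def2-SVP; on a next step of the class allow for as much.

On this step itself 25.8 kcal/mol with the median added gives 18.5 kcal/mol, 1.2 kcal/mol from the 19.7 kcal/mol at B3LYP-D3(BJ)/def2-SVP: within that allowance.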